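You ask what it takes for `C/[CH:6]=[C:3](C)\[C:1](C)=[C:5](/C)O>>C[CH:6]1[C:3](C)=[C:1](C)[C:5]1(C)O` to run, how high the barrier is, and what the transition state looks like.

The forecaster thought of an electrocyclic ring closure: the conjugated diene over C6, C3, C1 and C5 would fold until its two ends met. Let us check the drawing slowly with that thought in mind. C3-C6 and C5-C1 are drawn double, and C1-C3 is drawn single. C5 bears a methyl group and the hydroxyl group, C6 bears a methyl group, and C3 and C1 each bear a methyl group. Joining C5 to C6 closes a ring of four carbons, so C5-C6 is the new bond. C5-C1 and C3-C6 each drop to a single bond, and C1-C3 rises to a double bond.

Now follow the forecaster's reasoning toward the transition state. The forecaster reasoned that closing a diene into a four-membered ring would cost energy. The forecaster argued that two conjugated double bonds would be traded for one ring double bond and one new single bond inside that ring. The forecaster reasoned that an uphill concerted step should have a transition state resembling its product. So the transition state was expected to be late, with the ends of the diene already turned and the new bond already well formed. The forecaster expected C5-C6 to be a partial bond at that point, closer to a real bond than to a loose contact.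

The substituents were expected to adjust the height. The forecaster judged that the methyl groups on C3 and C1 should steady the ring double bond of the product a little. The forecaster reasoned that the groups on C5 and C6 would have to rotate past one another at some cost. The forecaster thought the lone pair of the hydroxyl group would feed the diene in the reactant, and that this help would be lost on the saturated ring carbon of the product. The forecaster concluded by weighing these effects and naming one figure for the barrier and one for C5-C6.

Now for the calculation, one question at a time. The level is M06-2X/def2-TZVP//B3LYP-D3(BJ)/def2-SVP in the gas phase and the energies are given in electronic energy, unless something else is named; a barrier is counted from the minimum at the reactant end of the path. Begin with the two ends of the step: the calculation gives a 5.3 kcal/mol reaction energy in electronic energy between the minima at the two ends of the path at M06-2X/def2-TZVP//B3LYP-D3(BJ)/def2-SVP in the gas phase. The saddle point between them has a single imaginary frequency of 377i cm-1, and along the path the bonds change in one stage.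

How high is that saddle point? The climb comes out as a 42.7 kcal/mol barrier in electronic energy above the minimum at the reactant end of the path at M06-2X/def2-TZVP//B3LYP-D3(BJ)/def2-SVP in the gas phase. The blind forecast of 40.0 kcal/mol for the barrier in electronic energy above the minimum at the reactant end of the path at M06-2X/def2-TZVP//B3LYP-D3(BJ)/def2-SVP in the gas phase lies 2.7 kcal/mol under the calculated value.

Now the ring bond itself: the computed geometries have C5-C6 at 1.59 Å at the product end of the path and C5-C6 at 2.23 Å at the transition state. The forecast of 2.15 Å for C5-C6 is 0.08 Å shorter than the calculated value and counts as a hit.

One question remains, the look of the transition state. By bond order is meant the Wiberg bond order in the IAO basis, by charge the IAO charge, at B3LYP-D3(BJ)/def2-SVP. For the charges, the calculation has C5 with a charge of 0.21 e at the reactant end of the path and C5 with a charge of 0.24 e at the transition state. At the other end of the new bond it has C6 with a charge of -0.15 e at the reactant end of the path and C6 with a charge of -0.17 e at the transition state. The new bond shows a bond order of 0.44 for C5-C6, and C5-C6 stands at 46% of its change in bond order. The other three bonds show a bond order of 1.27 for C5-C1, a bond order of 1.49 for C1-C3 and a bond order of 1.34 for C3-C6. The blind forecast that the transition state would be late does not hold: the saddle point is central.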